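The forecaster could see the structures of the two reactants and the list of bonds that change; it could see no number from the calculation. The reaction as drawn is `c1c[c:10](=[O:2])[nH:8]cc1.CC(C)(C)O[C@@:6](Oc1ccccc1)([N@H+:1](CCCCc1ccccc1)[C@@H]1Cc2ccccc2[C@@H](c2ccccc2)C1)[O-:7]>>[N:1](CCCCc1ccccc1)([C@H]1C[C@@H](c2ccccc2C1)c1ccccc1)[C@@:6](OC(C)(C)C)(Oc1ccccc1)[OH:7].c1[n:8][c:10](ccc1)[OH:2]`. As drawn, the step is a proton relay by way of 2-pyridone that turns a zwitterionic tetrahedral adduct into the neutral one. In the pyridone, H8 sits on the ring nitrogen N8, and O2 is the carbonyl oxygen on C10. In the substrate, C6 bears O7 with a formal negative charge, a tert-butoxy oxygen, a phenoxy oxygen and N1, which carries H1 and a formal positive charge. In the products, the former H8 is on O7 and the former H1 is on O2. O7-H8 and H1-O2 form, and N1-H1 and N8-H8 break.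

The forecaster reasoned that separated charges on nearby atoms would be very costly. It expected the alkoxide on C6 to be a strong base only partly tamed by the phenoxy and ammonium groups. The ammonium proton should be strongly acidic since N1 would sit on a carbon bearing three oxygens. The forecaster inferred from these features that the relay should meet little resistance. The forecaster expected loss of zero-point energy in the transferring modes to reduce the barrier further. It thought the tightened ring would add little free-energy cost because the partners would be organised beforehand. The forecaster reasoned that the two transfers would be asynchronous. It expected O7 to pull H8 first because the bond from N8 to H8 would be polarised by its strong contact with O7. Negative charge building on the pyridone should then make O2 basic enough to strip H1. At the saddle point H8 was expected to lie largely on O7, only moderately stretched beyond a normal hydroxyl length. H1 was expected to be in flight but nearer N1, with N1-H1 stretched.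

Structures and energies come from OrbMol v2 (a neural network potential). Gas-phase free energy (298 K, 1 atm, low modes treated after Grimme) is meant, measured from the starting minimum; at the start of the path the molecules form a single complex. For the proton relay the calculation shows a barrier of 5.1 kcal/mol. The blind forecast of 3.0 kcal/mol for the barrier ended up 2.1 kcal/mol too low. The step as a whole carries a reaction energy of 2.7 kcal/mol between the path's two minima, where the products lie together as one complex. The barrier starts from one arrangement and conformer of the partners, and a lower one may exist.

The geometries come next. Wiberg bond orders come from GFN2-xTB. In the reactant the two bonds that break show N1-H1 at 1.04 Å at the path's start and an N8-H8 distance of 1.04 Å at the path's start. For the two bonds that form, the product has O7-H8 at 0.99 Å at the end of the path and an H1-O2 distance of 1.00 Å at the end of the path. Around H8 the saddle point shows N8-H8 of length 1.56 Å at the saddle point and an O7-H8 distance of 1.04 Å in the transition structure. The forecast of 1.12 Å for O7-H8 ended up 0.08 Å too long. The optimised structure shows a bond order of 0.17 for N8-H8 and a bond order of 0.68 for O7-H8. Around H1 the same structure has a bond order of 0.35 for H1-O2 and a bond order of 0.52 for N1-H1. The carbon-oxygen bonds at C10 and at C6 come with a bond order of 1.30 for O2-C10 and a bond order of 1.07 for C6-O7. The distances around H1 at the saddle point are an H1-O2 distance of 1.31 Å at the transition state and an N1-H1 distance of 1.21 Å in the transition state. The forecast of 1.20 Å for N1-H1 lay 0.01 Å too short. The potential stands in for ωB97M-V with def2-TZVPD. A correction fitted to DFT on steps of this kind lowered the energy of the saddle point by three tenths of a kcal/mol.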